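Let us put the two structures side by side, `CC(C)[c:5]1[cH:6][c:3](N)[n:2][nH:1]1` on the left and `CC(C)[C:5]12[CH:6]=[C:3](N)[N:2]1[NH:1]2` on the right, and begin where the forecaster began. The forecaster thought at once of a valence isomerization that would turn a flat five-membered ring into two small fused rings. What the drawing says is simple enough. C5 carries the isopropyl group and is bonded to N1 and to C6. N2 is bonded to N1 and to C3, and C3 carries the amino group. C5 and N2 are both neighbours of N1, and between them the new bond C5-N2 forms. That closure makes a three-membered ring of C5, N1 and N2, joined along the new bond to a four-membered ring of C5, N2, C3 and C6.

Now the reasoning toward the guesses. The forecaster reasoned that the stabilization of the cyclic conjugated reactant would be given up entirely. It reasoned that the product would have to carry the cost of two small rings sharing an edge, with a nitrogen-nitrogen single bond inside the smaller one. The forecaster judged that neither the isopropyl group nor the amino group would open an easy route. A product lying high above the reactant was therefore expected, and the forecaster concluded that the transition state should look like that product. The forecaster pictured C5 and N2 starting at the across-ring separation of the reactant. It reasoned that at such a transition state the new bond should already be much contracted, though it should still exceed a normal single bond in length. For the barrier, the forecaster argued that it would have to exceed the reaction energy it had in mind.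

We turn to what the calculation gives, geometry before energy. At the saddle point we find C5-N2 at 1.88 Å at the transition state, and at the far side we find C5-N2 at 1.47 Å at the product end of the path. As to the course of the path, the path runs in one stage. A word on definitions before we read the electronic structure: the bond orders are of Wiberg's kind, in the IAO basis and the charges are IAO charges. With that settled, the calculation gives a C5-N2 bond order of 0.47 at the transition state, and C5-N2 has covered 42% of the way to its product bond order. Around the old ring, the calculation gives a C3-C6 bond order of 1.46 and a C5-C6 bond order of 1.05. On the nitrogen side it gives an N1-C5 bond order of 1.17 and a C3-N2 bond order of 1.12. The charges on the two atoms that join are worth writing on the board as well. The path starts with C5 with a charge of 0.07 e at the reactant end of the path and N2 with a charge of -0.31 e. The saddle point has C5 with a charge of 0.32 e at the transition state and N2 with a charge of -0.43 e.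

Now we need energies, and one convention covers them: unless something else is named, an energy here is an electronic energy at B3LYP-D3(BJ)/def2-SVP in the gas phase, and a barrier is counted from the minimum at the reactant end of the path. For the step as a whole the calculation gives a reaction energy of 79.1 kcal/mol in electronic energy between the minima at the two ends of the path at B3LYP-D3(BJ)/def2-SVP in the gas phase. For the climb, the calculation says that the same saddle point gives a barrier in electronic energy above the minimum at the reactant end of the path in the gas phase of 95.8 kcal/mol at M06-2X/def2-TZVP, 93.9 kcal/mol at ωB97M-V/def2-TZVP and 98.5 kcal/mol at B3LYP-D3(BJ)/def2-SVP.

That leaves the three items to settle, one at a time. On the length of the new bond: the blind forecast of 1.80 Å for C5-N2 at the transition state came out 0.08 Å too short, which counts as a hit. On the place of the saddle point along the path: the blind forecast that the transition state would be late does not hold: the saddle point is central. On the height of the barrier: the blind forecast of 80.0 kcal/mol for the barrier in electronic energy above the minimum at the reactant end of the path at B3LYP-D3(BJ)/def2-SVP in the gas phase came out 18.5 kcal/mol too low.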